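`CC(C)/[CH:1]=[S+:4]/[O-:8].FC(F)(F)[C:3]#[CH:5]`

The question is what exchanging the isopropyl group on C1 of a sulfine for a 3-fluorophenyl group does to its addition across the triple bond of a trifluoromethyl alkyne. In `CC(C)/[CH:1]=[S+:4]/[O-:8]` C1 bears the isopropyl group, in `[O-:8]/[S+:4]=[CH:1]/c1cccc(F)c1` it bears the 3-fluorophenyl group, and in both C1 is double-bonded to S4, which carries O8. The partner `[CH:5]#[C:3]C(F)(F)F` has the trifluoromethyl group on C3 and a hydrogen on C5. C1-C3 forms and O8-C5 forms, so a five-membered ring closes through C1, S4, O8, C5 and C3. C1-S4 drops to a single bond and C3-C5 drops to a double bond. The one change sits directly on C1, an atom that gains a bond.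

The forecaster pictured the alkyne as the electron-poor partner, with the sulfine donating into it. The forecaster reasoned that the aryl ring would conjugate with the carbon-sulfur double bond. The forecaster argued that this conjugation would be largely lost once C1 began to pyramidalize. The meta fluorine should make the sulfine a slightly weaker nucleophile toward the alkyne. The isopropyl group should donate weakly and make the sulfine a somewhat better donor. The forecaster concluded that the isopropyl member would have the lower barrier and expected a definite gap between the two.

Now the barriers. What follows is electronic energy at ωB97M-V/def2-TZVP on geometries from B3LYP-D3(BJ)/def2-SVP in the gas phase wherever nothing else is named, with each barrier counted from the separated molecules. The blind forecast that the isopropyl member would have the lower barrier does not hold: the barrier in electronic energy above the separated molecules at ωB97M-V/def2-TZVP//B3LYP-D3(BJ)/def2-SVP in the gas phase for the 3-fluorophenyl member, 14.8 kcal/mol, is lower than that for the isopropyl member, 16.2 kcal/mol. On the size of the gap, the blind forecast of 1.5 kcal/mol for the gap by which the isopropyl member would lie below the other, both barriers taken in electronic energy above the separated molecules at ωB97M-V/def2-TZVP//B3LYP-D3(BJ)/def2-SVP in the gas phase, came out 2.9 kcal/mol too large. In the calculation, the barrier in electronic energy above the separated molecules at ωB97M-V/def2-TZVP//B3LYP-D3(BJ)/def2-SVP in the gas phase of the 3-fluorophenyl member lies 1.4 kcal/mol below that of the isopropyl member.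

The group stands on C1. The bonds to ask about next are C1-C3, which starts at that atom, and O8-C5, at the other end of the ring. The bond orders are of Wiberg's kind, in the IAO basis, at B3LYP-D3(BJ)/def2-SVP. Side by side, the two members are about the same in the C1-C3 distance, the O8-C5 distance, the share of its change in bond order that C1-C3 has made and the share of its change in bond order that O8-C5 has made, all at the transition state. Member by member, O8-C5 and C1-C3 are about equally far along at the transition state of the isopropyl member, and O8-C5 and C1-C3 are about equally far along at the transition state of the 3-fluorophenyl member. On the position along the path, the transition state is early in both members.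

The step ends in the rings `CC(C)[C@H]1SOC=C1C(F)(F)F` and `Fc1cccc([C@@H]2SOC=C2C(F)(F)F)c1`. For the whole step, the reaction energy in electronic energy between the separate, relaxed molecules of the two sides at ωB97M-V/def2-TZVP//B3LYP-D3(BJ)/def2-SVP in the gas phase for the 3-fluorophenyl member, -59.6 kcal/mol, is higher than that for the isopropyl member, -61.2 kcal/mol. Finally, the barrier in electronic energy above the separated molecules at B3LYP-D3(BJ)/def2-SVP in the gas phase for the isopropyl member, 5.0 kcal/mol, and that for the 3-fluorophenyl member, 4.7 kcal/mol, are about the same.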